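No number of the calculation reached the forecaster: no energy, no distance, no bond order. What it did have were the drawn structures, the bonds that change, the level and the medium. The reaction as drawn is `C[C:3](=[O:8])[C:2](CC#N)=[C:6]=[O:7].FC(F)(F)[CH:5]=[O:9]>>C[C:3]1=[C:2](CC#N)[C:6](=[O:7])[O:9][C@@H:5](C(F)(F)F)[O:8]1`. As drawn, from left to right, this step is a [4+2] cycloaddition of an alpha-oxoketene with a carbonyl compound to a 1,3-dioxin-4-one. Partner A is `C[C:3](=[O:8])[C:2](=[C:6]=[O:7])CC#N`, which bears C2, C3, C6, O7 and O8, and partner B is `[O:9]=[CH:5]C(F)(F)F`, which bears C5 and O9.

What can anyone read off these drawings? C3 carries a methyl group and the ketone oxygen O8. C2 carries the cyanomethyl group, and C6 is the ketene carbon with O7 on it. C5 is the aldehyde carbon, and it carries the trifluoromethyl group. The new bonds are O8-C5 and C6-O9. The product as drawn holds a six-membered ring. The drawing stops there, and three things have yet to be known: how high the barrier stands above the complex, how long the two new bonds are at the transition state, and what that transition state looks like.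

The forecaster reasoned that the ketene carbon C6 was strongly electrophilic and that O9 could reach it with a lone pair. It expected C6-O9 to be well advanced at the transition state. The forecaster thought that the trifluoromethyl group made C5 quite electrophilic, but that addition of O8 at a carbonyl carbon would lag. O8-C5 should stay long as a result, and C6-O9 should be the shorter of the two. The forecaster reasoned that lone pairs feeding directly into in-plane orbitals and two well-matched partners would keep the barrier from the complex down. It concluded that one bond largely made and the other still forming would put the transition state midway along the path, and that it would be central.

Each of these claims needs its number, and height comes first. Unless something else is named, an energy here is an electronic energy with zero-point energy at ωB97M-V/def2-TZVP on geometries from B3LYP-D3(BJ)/def2-SVP in the gas phase, and a barrier is counted from the complex of the two partners. Does anything lie between the complex and the product? The path has a single stage. The saddle point on that path carries a single imaginary frequency of 186i cm-1. The climb to it comes out as a barrier in electronic energy with zero-point energy above the complex of the two partners at ωB97M-V/def2-TZVP//B3LYP-D3(BJ)/def2-SVP in the gas phase that comes to 8.6 kcal/mol. The blind forecast of 10.0 kcal/mol for the barrier in electronic energy with zero-point energy above the complex of the two partners at ωB97M-V/def2-TZVP//B3LYP-D3(BJ)/def2-SVP in the gas phase came out 1.4 kcal/mol too high, which counts as a hit.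

What of the far end of the path? Next comes a reaction energy in electronic energy with zero-point energy between the minima at the two ends of the path at ωB97M-V/def2-TZVP//B3LYP-D3(BJ)/def2-SVP in the gas phase that comes to -27.4 kcal/mol.

What does reaching the saddle point cost each partner? Deforming the first one takes an electronic distortion energy of partner A of 13.2 kcal/mol at B3LYP-D3(BJ)/def2-SVP in the gas phase. Beside it stands an electronic distortion energy of partner B of 4.0 kcal/mol at B3LYP-D3(BJ)/def2-SVP in the gas phase. Set against these is an electronic interaction energy of -18.8 kcal/mol between the two distorted partners at the transition state at B3LYP-D3(BJ)/def2-SVP in the gas phase.

Which pair of frontier orbitals lies closer? The gap from the HOMO of partner A to the LUMO of partner B at B3LYP-D3(BJ)/def2-SVP, 5.2 eV, is smaller than the gap from the HOMO of partner B to the LUMO of partner A at B3LYP-D3(BJ)/def2-SVP, 6.2 eV.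

Now the geometry of the saddle point, one new bond at a time. The optimised structure has an O8-C5 distance of 2.04 Å at the transition state. The forecast of 2.25 Å for O8-C5 came out 0.21 Å too long. The other new bond stands at a C6-O9 distance of 2.17 Å. The forecast of 1.80 Å for C6-O9 came out 0.37 Å too short.

How much distance is there still to cover? The computed product has an O8-C5 distance of 1.41 Å at the product end of the path and a C6-O9 distance of 1.38 Å. And which motion carries the system across the saddle point? O8-C5 makes up 32% of the stretching of the two forming bonds in the imaginary mode, and C6-O9 makes up 68% of the stretching of the two forming bonds in the imaginary mode.

How much bonding do those distances carry? The charges are IAO charges and the bond orders are of Wiberg's kind, in the IAO basis, at B3LYP-D3(BJ)/def2-SVP. The new contacts show a bond order of 0.24 for O8-C5 at the transition state and a bond order of 0.16 for C6-O9. Among the bonds already present, the calculation has a bond order of 1.19 for C3-C2, a bond order of 1.60 for O8-C3 and a bond order of 1.42 for C2-C6. Beside these stand a bond order of 1.70 for C5-O9 and a bond order of 2.11 for C6-O7.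

Has charge moved between the partners? Partner A has given up 0.07 e of charge at the transition state, and partner B has taken up 0.07 e of charge at the transition state. One oxygen shows O8 with a charge of -0.46 e at the reactant end of the path and O8 with a charge of -0.41 e at the transition state. The other shows O9 with a charge of -0.35 e at the reactant end of the path and O9 with a charge of -0.41 e at the transition state.

One question remains: how far along the path does the saddle point stand? O8-C5 has made 23% of its change in bond order, and C6-O9 has made 16% of its change in bond order. The two forming bonds have made 19% of their change in bond order on average. The blind forecast that the transition state would be central does not hold: the transition state is early.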